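Take the drawing as it stands: `O(C(C)(C)C)C(N(c1[c:9]c(ccc1OC)-c1nn(CCN2CCC(CC2)N(C)C)c2ncnc(N)c21)C[CH:5]=[CH2:7])=O>>C1[C@H:5]([c:9]2c(ccc(c2N1C(OC(C)(C)C)=O)OC)-c1c2c(ncnc2N)n(n1)CCN1CCC(CC1)N(C)C)[CH2:7]`. C9 is a ring carbon with two neighbours of note: one bears the fused bicyclic heterocycle, the other bears a nitrogen. That nitrogen carries a tert-butyl carbamate group and the allyl chain, whose methylene carbon is bonded to C5, and C5 is double-bonded to the terminal carbon C7. A methoxy group sits on the ring carbon next to the one bearing the nitrogen. What happens here is an attack of an aryl radical on an allyl group that closes a five-membered ring.

What must change? C5-C9 forms, and C7-C5 becomes a single bond. Nothing drawn breaks. In the product, C7 is a methylene carbon outside the new ring and carries the radical site.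

A drawing says nothing about the geometry of the transition state, so what do the two bonds look like there? The calculation shows a C5-C9 length of 2.31 Å in the transition structure, alongside C7-C5 at 1.34 Å in the transition state. Those lengths mean little alone, so what are the values on either side? The double bond of the drawing has C7-C5 measuring 1.32 Å at the reactant end, and the single bond has C7-C5 measuring 1.48 Å at the path's end. The new ring bond appears with a C5-C9 length of 1.53 Å at the path's product end.

Geometry gives no height, so energies have to be asked for separately. For these, the zero is the starting minimum, in gas-phase electronic energy. Both geometries and energies stem from the neural network potential OrbMol v2. How high is the climb? The calculation gives a barrier of 2.5 kcal/mol. And where does the step finish? The closure comes with a -34.8 kcal/mol reaction energy, from one end of the path to the other. The barrier comes from one starting conformer. The potential imitates ωB97M-V in def2-TZVPD.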